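Student: When somebody quotes the barrier of this cycloaddition, which number do they mean?

Tutor: Start with the structures, `CC[CH:8]=[N+:1]=[N-:3]` and `[CH2:4]=[CH:9]C(N)=O`. In the first, C8 bears an ethyl group and a hydrogen and is joined to N1, which is joined to the terminal N3. In the second, C4 is an unsubstituted methylene end, and its neighbour C9 bears the carboxamide group. In the product `CC[C@H:8]1[CH2:4][C@H:9](C(N)=O)[N:3]=[N:1]1` there are two new bonds: C8-C4 forms and N3-C9 forms. The result is a ring in which ethyl and carboxamide each sit on a carbon next to nitrogen.

Before any number, a forecast from the structures alone. The forecaster reasoned that C8 is the nucleophilic end of its molecule and C4 the electrophilic end of the alkene, so that their pairing should give the strongest interaction. It reasoned that the carboxamide group should ease the addition compared with a plain alkene. The ethyl group was expected to help slightly as a donor and to hinder slightly at C8, and the forecaster thought that the two effects would cancel. For the reaction energy, the forecaster argued that two pi bonds are traded for two sigma bonds, and it expected some of that release to be given back once the alkene is no longer conjugated with the carboxamide.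

Now the convention: what follows is electronic energy at ωB97M-V/def2-TZVP on geometries from B3LYP-D3(BJ)/def2-SVP in the gas phase wherever nothing else is named, with each barrier counted from the separated molecules. For the saddle point, the calculation finds a barrier in electronic energy above the separated molecules at ωB97M-V/def2-TZVP//B3LYP-D3(BJ)/def2-SVP in the gas phase that comes to 6.7 kcal/mol. On the height of that climb, the blind forecast of 11.0 kcal/mol for the barrier in electronic energy above the separated molecules at ωB97M-V/def2-TZVP//B3LYP-D3(BJ)/def2-SVP in the gas phase was 4.3 kcal/mol too high. The whole step comes with a reaction energy of -43.5 kcal/mol in electronic energy between the separate, relaxed molecules of the two sides at ωB97M-V/def2-TZVP//B3LYP-D3(BJ)/def2-SVP in the gas phase. The blind forecast of -38.0 kcal/mol for the reaction energy in electronic energy between the separate, relaxed molecules of the two sides at ωB97M-V/def2-TZVP//B3LYP-D3(BJ)/def2-SVP in the gas phase was 5.5 kcal/mol too high.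

That is one answer to your question. The next concerns the starting point of the count. The two partners can meet in a complex on the way to the saddle point, and counting from there gives a barrier in electronic energy above the complex of the two partners at ωB97M-V/def2-TZVP//B3LYP-D3(BJ)/def2-SVP in the gas phase that comes to 11.9 kcal/mol. At the level of the geometries themselves, counted from the complex of the two partners the barrier in electronic energy at B3LYP-D3(BJ)/def2-SVP in the gas phase is 7.0 kcal/mol higher than counted from the separated molecules. One caution: in a basis of this size each partner borrows the other's basis functions once the two are close, which lowers the complex and the transition state by a few kcal/mol against the separated molecules (basis-set superposition).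

The last thing to vary is the level of theory on unchanged geometries: keeping the structures of the saddle point and of the minima on both sides as B3LYP-D3(BJ)/def2-SVP gave them, the barrier in electronic energy above the separated molecules in the gas phase is 3.5 kcal/mol at B3LYP-D3(BJ)/def2-SVP, 9.1 kcal/mol at B3LYP/6-31G(d), 3.9 kcal/mol at PBE0-D3(BJ)/def2-TZVP, 8.4 kcal/mol at ωB97X-D/def2-TZVP and 6.7 kcal/mol at ωB97M-V/def2-TZVP. Each of these can be set against the geometry's own level. To begin with, set against B3LYP-D3(BJ)/def2-SVP, B3LYP/6-31G(d)//B3LYP-D3(BJ)/def2-SVP raises the barrier, counted from the separated molecules, by 5.7 kcal/mol, both in electronic energy in the gas phase. Next, set against B3LYP-D3(BJ)/def2-SVP, PBE0-D3(BJ)/def2-TZVP//B3LYP-D3(BJ)/def2-SVP moves the barrier, counted from the separated molecules, by 0.4 kcal/mol, which counts as about the same, both in electronic energy in the gas phase. Finally, set against B3LYP-D3(BJ)/def2-SVP, ωB97X-D/def2-TZVP//B3LYP-D3(BJ)/def2-SVP raises the barrier, counted from the separated molecules, by 4.9 kcal/mol, both in electronic energy in the gas phase.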